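Problem. The reactant `[H]/N=C(/C)C(C)(C)/C(=N/[H])OC` splits into two molecules: `[H]/N=[C:4](\[O:7]C)[C:5](C)(C)/[C:2](C)=N\[H]>>C[C:5](C)=[C:4]=N.[H]/N=[C:2](/C)[O:7]C`. How high is the barrier, and of C2-O7 and C5-C2, which bond has come further at the transition state? The answer is wanted in the following convention. Bond orders (Wiberg, IAO basis) and IAO charges are ours, at B3LYP-D3(BJ)/def2-SVP on the geometries of the RGD1 data set. The saddle point and the energies are that set's own: electronic energies at B3LYP-D3/TZVP in the gas phase, each side as the set optimised it, each molecule on its own. The set assigned the saddle point to this reaction with a trained classifier, and it reports no path followed from it at a DFT level.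

Solution. Read the drawn structures. In the reactant, C5 carries two methyl groups and is bonded to both imine carbons, C4 and C2. The methoxy oxygen O7 sits on C4. In the products, O7 sits on C2, and C4 and C5 belong to the other fragment. So C2-O7 forms, C5-C2 breaks and C4-O7 breaks, while C5-C4 rises to a double bond. The reacting atoms C4, C5, C2 and O7 make a ring of four atoms at the transition state.

What would one say without a computer? The forecaster reasoned that a four-membered arrangement gives poor orbital overlap, so the barrier should be high. It reasoned that an oxygen lone pair attacking C2 should soften this cost, and that the two methyl groups on C5 should help as well. For the geometry, the forecaster pictured O7 bridging C4 and C2. It expected the new bond to C2 to be close to made, and it expected C5-C2 to be stretched but not severed.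

Now the energies. The climb comes out as a barrier of 76.7 kcal/mol above the reactant. On this height: the blind forecast of 56.0 kcal/mol for the barrier was 20.7 kcal/mol too low. The two sides differ by a reaction energy of 25.4 kcal/mol. The way back has a 51.2 kcal/mol reverse barrier above the separate products.

Next the geometry of the ring. The optimised saddle point has C2-O7 at 1.70 Å and C5-C2 at 1.80 Å and C4-O7 at 2.11 Å at the transition state. The forecast of 1.62 Å for C2-O7 was 0.08 Å too short, which counts as a hit. As for the carbon-carbon bond, the forecast of 1.90 Å for C5-C2 was 0.10 Å too long, which counts as a hit.

How far has each bond come? In shares of bond order, C2-O7 has made 53% of its change in bond order, and C5-C2 has made 37% of its change in bond order. The third bond stands apart: C4-O7 has made 79% of its change in bond order.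

In short: a barrier of 76.7 kcal/mol above the reactant at B3LYP-D3/TZVP; C2-O7 further along than C5-C2 at the transition state.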